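`CC[C:8]#[N+:9][N-:2]C.COC[C:3](C)=[CH2:5]>>CC[C:8]1=[N:9][N:2](C)[C@:3](C)(COC)[CH2:5]1`

`CC[C:8]#[N+:9][N-:2]C.CC(=O)[C:3](C)=[CH2:5]>>CC[C:8]1=[N:9][N:2](C)[C@@:3](C)(C(C)=O)[CH2:5]1`

The two reactions shown share their class: either one, taken from left to right as drawn, is a 1,3-dipolar cycloaddition of a nitrile imine to an alkene.

The single change between the two structures is the group on C3: a methoxymethyl group in the methoxymethyl member, an acetyl group in the acetyl member. Two molecules stand on the left-hand side of each reaction. One is the nitrile imine, with an ethyl group on C8, a triple bond from C8 to N9, N9 joined to N2, and a methyl group on N2; N9 carries a formal plus charge and N2 a formal minus charge. The other is the alkene, with a double bond between C3 and the methylene end C5, and with a methyl group and the changed group on C3. The right-hand side is one molecule, built on a five-membered ring of C8, N9, N2, C3 and C5. It has two bonds that the left-hand side lacks: C8-C5 and N2-C3. No bond is gone outright: C5-C3 drops to a single bond, C8-N9 is a double bond on the right, and both formal charges are gone. The changed group sits directly on C3, an atom whose bonds change: on the alkene carbon at the left, on the ring carbon bonded to N2 and C5 at the right.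

Right-hand side less left-hand side, taken between the separate, relaxed molecules of the two sides: that is either member's reaction energy; reactants and products keep their gas-phase structures, and the solvent model is applied to these in a single-point calculation; only the medium changes; the reaction energies stay electronic and at B3LYP-D3(BJ)/def2-SVP; lower means further towards the negative; at 1.0 kcal/mol or less apart, two reaction energies are too close to call.

For the reaction energy in the gas phase the calculation returns -65.9 kcal/mol for the methoxymethyl member and -63.6 kcal/mol for the acetyl member: the methoxymethyl member is lower in reaction energy by 2.3 kcal/mol.

In a conductor-like polarizable continuum model of acetonitrile the reaction energy of the methoxymethyl member is -64.2 kcal/mol and that of the acetyl member -61.8 kcal/mol, so that the methoxymethyl member lies 2.4 kcal/mol lower.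

Subtracting the methoxymethyl member's reaction energy from the acetyl member's gives the energy of a formal exchange: the acetyl member's reaction forwards, the methoxymethyl member's backwards.

As the medium changes, the methoxymethyl member's reaction energy shifts by +1.7 kcal/mol, the acetyl member's by +1.8 kcal/mol; with its sign, the difference is +2.3 kcal/mol before and +2.4 kcal/mol after the change, 0.1 kcal/mol apart.

Within the class (178 counted pairs from 213 reactions), the median sizes are 1.2 kcal/mol for the shift of a reaction energy and 0.7 kcal/mol for the change of a difference; in eight pairs out of ten the change stays at 1.2 kcal/mol or less; of 123 pairs with a lower member in the gas phase, that member is still the lower in the conductor-like model of acetonitrile in 109, the other one in none, and the call is too close in 14; this pair is one of the pairs counted for the class.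

Looking ahead to the next pair of this class, take the difference as it stands in the gas phase and use that value in the conductor-like model of acetonitrile: eight pairs out of ten stay within 1.2 kcal/mol; the lower member stays the lower in 109 of 123 pairs that can be ranked; for a single reaction energy the median shift is 1.2 kcal/mol: above a difference's 0.7 kcal/mol, yet under twice that; agreement between the two settings is counted; the accuracy of the continuum model is a separate matter.

This pair: a change of 0.1 kcal/mol in the difference, within the 1.2 kcal/mol that covers eight pairs in ten; the ranking is the same both times: the methoxymethyl member lies lower in the gas phase and in the conductor-like model of acetonitrile.

How often such an estimate holds was counted on some computed cases of the class; for further cases it may hold less often.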